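How high is the barrier of this step, and how long are the two changing bonds at its transition state: `c1c(cc(c(c1)Cl)O)C(Nc1c(cc(cc1)Cl)NC([c:7]1[cH:2][c:12]([c:4](Cl)c[cH:9]1)[O:1][CH2:11][CH:10]=[CH2:3])=O)=O>>c1c(C(Nc2ccc(Cl)cc2NC([C:7]2[C@@H:2]([C:12]([C:4](Cl)=C[CH:9]=2)=[O:1])[CH2:3][CH:10]=[CH2:11])=O)=O)ccc(Cl)c1O`?

The forecaster thought at once of one concerted, six-membered shift of the allyl group from O1 to C2. Read left to right, the step is the Claisen rearrangement of an allyl aryl ether.

Let us read the drawing together, slowly. O1 sits on the ring carbon C12 and carries the chain C11, C10, C3, with C3 as the alkene end. C12 has C2 as one ring neighbour and the chlorine-bearing C4 as the other, and C7, next to C2, carries an amide group. In the product C3-C2 forms and C11-O1 breaks. O1-C12 turns into a double bond, C10-C11 becomes a double bond and C3-C10 becomes a single bond. The ring carbon C2 then carries a hydrogen and the allyl chain.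

The forecaster reasoned that the ring would give up its benzene character in the product. It argued that this cost should keep the barrier high. It judged that the chlorine on C4 and the amide group on C7 should nearly cancel in their effects, and that the distant rest of the molecule would be largely a spectator. It concluded that the barrier should lie near that of simple allyl aryl ethers. It reasoned that a step leaning endothermic should have a transition state fairly late in the cleavage of C11-O1, with that bond clearly stretched. It expected the forming C3-C2 to be longer than the stretched C11-O1, since bond breaking should outrun bond making.

Now to the energy. The neural network potential OrbMol v2 gave structures and energies. Gas-phase electronic energy is meant, counted from the minimum at the start of the path. The calculated step has a 34.7 kcal/mol barrier. The blind guess of 36.0 kcal/mol for the barrier ended up 1.3 kcal/mol too high. One initial conformer stands behind the barrier.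

Next, take the bond that forms. The computed saddle point shows a C3-C2 separation of 2.14 Å at the transition state. The guess of 2.30 Å for C3-C2 proved 0.16 Å too long. The finished bond comes to C3-C2 measuring 1.57 Å at the product end.

It also helps to see how the other bonds stand. GFN2-xTB yielded the Wiberg bond orders. The saddle point carries C3-C2 with a bond order of 0.36 at the transition state and C11-O1 with a bond order of 0.30. Around the allyl chain and the oxygen it has O1-C12 with a bond order of 1.47, C10-C11 with a bond order of 1.50 and C3-C10 with a bond order of 1.44. In the ring the same structure shows C12-C2 with a bond order of 1.19, C2-C7 with a bond order of 1.23 and C7-C9 with a bond order of 1.52.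

One length remains, that of the bond that breaks. For this bond the computation shows C11-O1 at 1.44 Å at the path's start. Against that stands C11-O1 measuring 2.09 Å at the saddle. The guess of 2.20 Å for C11-O1 came out 0.11 Å too long. The potential was fitted to ωB97M-V in def2-TZVPD. To agree with DFT on like steps, the energy of the saddle point was lowered by three tenths of a kcal/mol.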